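Consider first the groups around the reacting atoms in `CC(C)C[C:2](/[CH:3]=[N:6]/C)=[C:5](\C)[CH3:7]>>CC(C)C/[C:2](=[CH:3]/[NH:6]C)[C:5](C)=[CH2:7]`. Read from the labels, C2 bears an isobutyl group and is double-bonded to C5, and C5 carries two methyl groups, one of which is C7. C3, bonded to C2, bears one hydrogen and is double-bonded to N6, and N6 carries a methyl group. H7 stands on C7 on the left and on N6 on the right. The drawing therefore requires one bond to break, H7-C7, and one bond to form, H7-N6. In the same step, C7-C5 rises to a double bond, C5-C2 drops to a single bond, C2-C3 rises to a double bond and C3-N6 drops to a single bond. The step drawn here, read from left to right, is a [1,5] sigmatropic shift of hydrogen from a methyl group, cis to the imine carbon and facing the lone pair of nitrogen, to the nitrogen of a 1-azadiene, giving a dienamine.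

The saddle point and the minima on both sides were optimised at B3LYP-D3(BJ)/def2-SVP in the gas phase. The levels M06-2X/def2-TZVP, ωB97M-V/def2-TZVP and ωB97X-D/def2-TZVP are single points on those structures. Two questions are open in this case. How high is the barrier of this step at each level, and how far does the number differ from one level to another? What follows is electronic energy at B3LYP-D3(BJ)/def2-SVP in the gas phase wherever nothing else is named, with each barrier counted from the reactant at its lowest located minimum.

The shifts come first, with the single points taken in the order just named. In electronic energy in the gas phase, the change from B3LYP-D3(BJ)/def2-SVP to M06-2X/def2-TZVP//B3LYP-D3(BJ)/def2-SVP raises the barrier, counted from the reactant at its lowest located minimum, by 3.9 kcal/mol. Next in the series, in electronic energy in the gas phase, the change from B3LYP-D3(BJ)/def2-SVP to ωB97M-V/def2-TZVP//B3LYP-D3(BJ)/def2-SVP raises the barrier, counted from the reactant at its lowest located minimum, by 4.0 kcal/mol. For the third of the single points, in electronic energy in the gas phase, the change from B3LYP-D3(BJ)/def2-SVP to ωB97X-D/def2-TZVP//B3LYP-D3(BJ)/def2-SVP raises the barrier, counted from the reactant at its lowest located minimum, by 3.3 kcal/mol.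

What, then, are the barriers themselves? Keeping the structures of the saddle point and of the minima on both sides as B3LYP-D3(BJ)/def2-SVP gave them, the barrier in electronic energy above the reactant at its lowest located minimum in the gas phase is 27.6 kcal/mol at B3LYP-D3(BJ)/def2-SVP, 31.5 kcal/mol at M06-2X/def2-TZVP, 31.6 kcal/mol at ωB97M-V/def2-TZVP and 30.9 kcal/mol at ωB97X-D/def2-TZVP.

Now the reaction energies, for the passage from `C/N=C/C(CC(C)C)=C(C)C` to `C=C(C)/C(=C\NC)CC(C)C`. The step from end to end carries a reaction energy in electronic energy between the reactant and the product, each at its lowest located minimum at B3LYP-D3(BJ)/def2-SVP in the gas phase that comes to 4.6 kcal/mol. Next comes a reaction energy in electronic energy between the reactant and the product, each at its lowest located minimum at M06-2X/def2-TZVP//B3LYP-D3(BJ)/def2-SVP in the gas phase that comes to 3.8 kcal/mol. Then comes a reaction energy in electronic energy between the reactant and the product, each at its lowest located minimum at ωB97M-V/def2-TZVP//B3LYP-D3(BJ)/def2-SVP in the gas phase that comes to 4.5 kcal/mol. The series closes with a reaction energy in electronic energy between the reactant and the product, each at its lowest located minimum at ωB97X-D/def2-TZVP//B3LYP-D3(BJ)/def2-SVP in the gas phase that comes to 4.2 kcal/mol.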